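`N[c:6]1o[cH:2][c:9](O)[c:8]1N`

A: C6-C2 has to form across the ring, and no bond has to break. C6-C8 drops to a single bond, C9-C8 rises to a double bond, and C9-C2 drops to a single bond.

B: On what skeleton?

A: Each starting molecule is a five-membered ring holding one oxygen: `N[c:6]1o[cH:2][c:9](O)[c:8]1N` and `C[c:8]1[c:9](O)[cH:2]o[c:6]1N`. Each product, `N[C:8]1=[C:9](O)[C@@H:2]2O[C@:6]12N` and `C[C:8]1=[C:9](O)[C@H:2]2O[C@@:6]12N`, holds a three-membered ring with that oxygen, fused to a four-membered carbon ring. Both members carry an amino group on C6 and a hydroxy group on C9, and C2 bears a hydrogen.

B: And the one change?

A: The group on C8: amino in one member, methyl in the other. C8 keeps its neighbours, yet it is an end of both C6-C8 and C9-C8, and it stands next to C6, an end of the new bond.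

B: Then the questions are open. What does that swap do to the barrier? How far has the new bond come at each saddle point? Where does each step end?

A: Terms for the energies: energies are given in electronic energy at ωB97M-V/def2-TZVP//B3LYP-D3(BJ)/def2-SVP in the gas phase, unless something else is named, and a barrier is counted from the minimum at the reactant end of the path. For the barrier, going from the methyl member to the amino member raises the barrier in electronic energy above the minimum at the reactant end of the path at ωB97M-V/def2-TZVP//B3LYP-D3(BJ)/def2-SVP in the gas phase by 1.1 kcal/mol, from 75.0 kcal/mol to 76.1 kcal/mol.

B: Now the saddle points. C6-C2 is the one bond that forms, and C6 lies next to the varied group. How far has it come in each member?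

A: We count this by bond orders: the bond orders are of Wiberg's kind, in the IAO basis, at B3LYP-D3(BJ)/def2-SVP. In the calculation, the share of its change in bond order that C6-C2 has made at the transition state of the methyl member, 47%, and that at the transition state of the amino member, 49%, are about the same.

B: And the place of each saddle point along its path?

A: Computed for the pair, the transition state is central in both members.

B: Where does each step end?

A: For the step as a whole, the reaction energy in electronic energy between the minima at the two ends of the path at ωB97M-V/def2-TZVP//B3LYP-D3(BJ)/def2-SVP in the gas phase for the methyl member, 57.9 kcal/mol, is higher than that for the amino member, 56.6 kcal/mol.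

B: How do the barriers look from the method that produced the geometries?

A: That method gives a barrier for the methyl member of 77.7 kcal/mol in electronic energy above the minimum at the reactant end of the path at B3LYP-D3(BJ)/def2-SVP in the gas phase. Beside it stands a barrier for the amino member of 78.4 kcal/mol in electronic energy above the minimum at the reactant end of the path at B3LYP-D3(BJ)/def2-SVP in the gas phase.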